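The forecaster could see the drawn structures, the list of bonds that change, the level and the medium; it could see no energy, no length and no bond order from the calculation. The reactant is `C=CC(O)(O)/C=C/C`, written with labels as `C/[CH:6]=[CH:5]/[C:8](O)(O)[CH:1]=[CH2:3]`. C8 carries two hydroxyl groups, a vinyl group made of C1 and C3, and a propenyl group attached through C5. C6 bears a methyl group and H6. The products are `[CH:5]#[C:6]C` and `[CH3:3][CH:1]=[C:8](O)O`. To get there, H6-C6 breaks, C3-H6 forms and C8-C5 breaks. In the drawn structures C6-C5 rises to a triple bond, C8-C1 rises to a double bond and C3-C1 drops to a single bond. The six atoms H6, C6, C5, C8, C1 and C3 can be read off as one closed loop, and the reacting atoms form a ring of six atoms at the transition state.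

The forecaster reasoned that the hydrogen would cross this ring while the central carbon-carbon bond cleaves, with no ionic intermediate on the way. It reasoned that the two hydroxyl groups on C8 should make C8-C5 easy to stretch, since the oxygen lone pairs would stabilise the developing C8-C1 double bond. That effect was expected to pull the barrier below that of a plain hydrocarbon analogue. Against this, the forecaster argued that a vinylic hydrogen has to move and that a triple bond has to be made, which should keep the cost up. The forecaster pictured the hydrogen roughly midway in its transfer and expected C8-C5 to be clearly stretched. The forecaster concluded that forming and breaking would be about equally advanced, so that the transition state should be central.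

The geometry comes before the energy. In the reactant minimum the optimised structure has H6-C6 at 1.10 Å at the reactant end of the path and C8-C5 at 1.52 Å. At the saddle point the new bond to hydrogen appears as C3-H6 at 1.34 Å at the transition state. For this distance, the forecast of 1.45 Å for C3-H6 was 0.11 Å too long, which counts as a hit. The hydrogen's old bond stands as H6-C6 at 1.45 Å, and the cleaving carbon-carbon bond as C8-C5 at 2.14 Å. The forecast of 2.15 Å for C8-C5 was 0.01 Å too long, which counts as a hit.

How far each bond has come is a question for the bond orders; the charges are IAO charges and the bond orders are of Wiberg's kind, in the IAO basis, at B3LYP-D3(BJ)/def2-SVP. By that count, C3-H6 stands at 55% of its change in bond order at the transition state, and H6-C6 stands at 58% of its change in bond order. For the carbon-carbon bond, C8-C5 stands at 62% of its change in bond order. Over all of them, the three forming and breaking bonds have made 59% of their change in bond order on average. Along the reaction coordinate, the path has a single stage. On where the saddle point lies, the blind forecast that the transition state would be central holds: the saddle point is central.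

What remains is the height of the climb and the energy of the products. For the energies, the level is ωB97M-V/def2-TZVP//B3LYP-D3(BJ)/def2-SVP in the gas phase and the energies are given in electronic energy, unless something else is named; a barrier is counted from the minimum at the reactant end of the path. The fragmentation has a reaction energy of 25.8 kcal/mol in electronic energy between the minima at the two ends of the path at ωB97M-V/def2-TZVP//B3LYP-D3(BJ)/def2-SVP in the gas phase. With other functionals on the same geometries the calculation finds a 61.9 kcal/mol barrier in electronic energy above the minimum at the reactant end of the path at B3LYP-D3(BJ)/def2-SVP in the gas phase. Next to it stands a 66.8 kcal/mol barrier in electronic energy above the minimum at the reactant end of the path at M06-2X/def2-TZVP//B3LYP-D3(BJ)/def2-SVP in the gas phase. The reference value is a 69.1 kcal/mol barrier in electronic energy above the minimum at the reactant end of the path at ωB97M-V/def2-TZVP//B3LYP-D3(BJ)/def2-SVP in the gas phase. Against that value, the blind forecast of 47.0 kcal/mol for the barrier in electronic energy above the minimum at the reactant end of the path at ωB97M-V/def2-TZVP//B3LYP-D3(BJ)/def2-SVP in the gas phase was 22.1 kcal/mol too low.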